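Eyes on the board, everyone: `CC(=O)[N:9]=[S@:4](c1ccncc1)[CH2:3][C:2](C)=[CH2:8]>>CC(=O)[N:9]([CH2:8][C:2](C)=[CH2:3])[S:4]c1ccncc1`. What was the forecaster's first thought? The forecaster thought of an allyl group walking from sulfur to nitrogen across N9, S4, C3, C2 and C8. As drawn, from left to right, this step is a [2,3] rearrangement of an allyl sulfilimine to an N-allyl sulfenamide.

You can read the rest off the drawing yourself. N9 carries the acetyl group and is double-bonded to S4. S4 also holds the pyridyl ring and C3. C3 is joined to C2, and C2 bears a methyl group and the terminal C8. Across the arrow, C8-N9 forms and C3-S4 breaks. C2-C3 rises to a double bond, and C8-C2 and S4-N9 each drop to a single bond.

What did the forecaster make of all this? It reasoned that the sulfur-nitrogen linkage was polarized, with much of the negative charge on nitrogen and an electrophilic sulfur. N9 would then act as an internal nucleophile toward C8 as C3-S4 loosened. It thought the acetyl group would weaken that nitrogen as a nucleophile and raise the barrier. The forecaster argued that the pyridyl ring would push the other way by making sulfur a better leaving partner. The methyl group on C2 should also help the C8-N9 bond develop. Sulfilimines were thought to lie above the isomeric sulfenamides in energy. The forecaster concluded that the step would run clearly downhill. The forecaster inferred that the transition state would be early, with C3-S4 only somewhat stretched and C8-N9 still beyond a normal single bond. The forecaster judged that these effects would balance at one figure for the barrier. It also guessed a length for each of the two changing bonds.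

Now to the calculation. For the energies, keep one convention in mind: unless something else is named, an energy here is an electronic energy at ωB97M-V/def2-TZVP on geometries from B3LYP-D3(BJ)/def2-SVP in the gas phase and a barrier is counted from the reactant at its lowest located minimum. How high is the climb? The calculation arrives at a barrier of 21.2 kcal/mol above the reactant at its lowest located minimum, in electronic energy at ωB97M-V/def2-TZVP//B3LYP-D3(BJ)/def2-SVP in the gas phase. The blind forecast of 20.0 kcal/mol for the barrier in electronic energy above the reactant at its lowest located minimum at ωB97M-V/def2-TZVP//B3LYP-D3(BJ)/def2-SVP in the gas phase was 1.2 kcal/mol too low, which counts as a hit. And where does the step end? The computed profile closes on a reaction energy that comes to -25.3 kcal/mol between the reactant and the product, each at its lowest located minimum, in electronic energy at ωB97M-V/def2-TZVP//B3LYP-D3(BJ)/def2-SVP in the gas phase.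

Turn now to the geometry, starting with the breaking bond. The path opens with a C3-S4 distance of 1.88 Å at the reactant end of the path, and the optimised saddle point carries a C3-S4 distance of 2.50 Å at the transition state. The forecast of 2.35 Å for C3-S4 was 0.15 Å too short, which counts as a hit. What about the forming bond? The same saddle point has a C8-N9 distance of 2.38 Å. The forecast of 2.20 Å for C8-N9 was 0.18 Å too short. The path finishes with a C8-N9 distance of 1.47 Å at the product end of the path.

Next come the electrons, and you need one definition for them: by bond order is meant the Wiberg bond order in the IAO basis, by charge the IAO charge, at B3LYP-D3(BJ)/def2-SVP. On sulfur you find a charge of 0.87 e on S4 at the reactant end of the path, and then a charge of 0.58 e on S4 at the transition state. On nitrogen you find a charge of -0.70 e on N9 at the reactant end of the path, and then a charge of -0.58 e on N9 at the transition state. The two carbon ends are next. The carbon leaving sulfur has a charge of -0.33 e on C3 at the reactant end of the path, and then a charge of -0.26 e on C3 at the transition state. The carbon meeting nitrogen has a charge of -0.28 e on C8 at the reactant end of the path, and then a charge of -0.20 e on C8 at the transition state.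

What do the bonds look like at the saddle point? For the two bonds drawn as breaking and forming, the calculation has a C3-S4 bond order of 0.33 and a C8-N9 bond order of 0.23. Inside the allyl unit it has a C2-C3 bond order of 1.41 and a C8-C2 bond order of 1.51. How far along are the two changing bonds? C3-S4 has covered 61% of the way to its product bond order, and C8-N9 has covered 24% of the way to its product bond order. Along the path C8-N9 lags behind C3-S4, and along the path the bonds change in one stage. The two forming and breaking bonds have made 42% of their change in bond order on average at the transition state. So what is the look of the transition state? The blind forecast that the transition state would be early does not hold: the transition state is central.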